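`COC[S:1]C.Clc1ccc([C:9](=[O:6])[O:5][OH:7])cc1`

Let us begin with what is on the board. Sulfur S1 carries a methyl group and a methoxymethyl group, which puts an ether oxygen one carbon away from it. In the other partner O7 carries H7 and is bonded to O5. O5 sits on the carbonyl carbon C9, which also holds O6 and a ring with a chlorine opposite. We write the step out: `COC[S:1]C.Clc1ccc([C:9](=[O:6])[O:5][OH:7])cc1>>COC[S@@:1](C)=[O:7].Clc1ccc([C:9]([OH:6])=[O:5])cc1`. As drawn, from left to right, this step is an oxidation of a sulfide or thiophene at sulfur by a peracid. As drawn, S1-O7 and H7-O6 form, while O7-H7 and O7-O5 break.

The forecaster pictured S1 as the nucleophile attacking O7. It reasoned that the nearby ether oxygen would make S1 a somewhat weaker nucleophile and raise the barrier. It reasoned that the chlorine-bearing ring would make O7 more electrophilic and lower the barrier. The forecaster expected these two effects to roughly offset each other.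

The forecaster also expected the reaction energy to be dominated by trading a weak oxygen-oxygen single bond for a strong sulfur-oxygen bond. It reasoned that the proton shift would be close to thermoneutral. The especially weak peroxide bond should push the step further downhill.

Now we need a convention. The level is ωB97M-V/def2-TZVP//B3LYP-D3(BJ)/def2-SVP in the gas phase and the energies are given in electronic energy, unless something else is named; a barrier is counted from the separated molecules. For the saddle point we write down a 15.8 kcal/mol barrier in electronic energy above the separated molecules at ωB97M-V/def2-TZVP//B3LYP-D3(BJ)/def2-SVP in the gas phase. On the barrier, the blind forecast of 12.0 kcal/mol for the barrier in electronic energy above the separated molecules at ωB97M-V/def2-TZVP//B3LYP-D3(BJ)/def2-SVP in the gas phase lies 3.8 kcal/mol under the calculated value.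

We go through the kinds of energy in turn. Zero-point energy brings us to a 15.7 kcal/mol barrier in electronic energy with zero-point energy above the separated molecules at ωB97M-V/def2-TZVP//B3LYP-D3(BJ)/def2-SVP in the gas phase. Enthalpy brings a 15.8 kcal/mol barrier in enthalpy above the separated molecules at ωB97M-V/def2-TZVP//B3LYP-D3(BJ)/def2-SVP in the gas phase. The harmonic free energy comes to a 26.6 kcal/mol barrier in free energy (harmonic, 1 atm) above the separated molecules at ωB97M-V/def2-TZVP//B3LYP-D3(BJ)/def2-SVP in the gas phase.

The treatment of low modes after Grimme gives each vibration an entropy between that of a harmonic oscillator and that of a free rotor, closer to the rotor the softer the vibration, while zero-point energy and enthalpy stay harmonic. With that treatment we reach a 28.7 kcal/mol barrier in free energy (low modes after Grimme, 1 atm) above the separated molecules at ωB97M-V/def2-TZVP//B3LYP-D3(BJ)/def2-SVP in the gas phase. The standard state is the last thing to vary, and the harmonic form now has a 24.7 kcal/mol barrier in free energy (harmonic, 1 M) above the separated molecules at ωB97M-V/def2-TZVP//B3LYP-D3(BJ)/def2-SVP in the gas phase. The form after Grimme has a 26.8 kcal/mol barrier in free energy (low modes after Grimme, 1 M) above the separated molecules at ωB97M-V/def2-TZVP//B3LYP-D3(BJ)/def2-SVP in the gas phase.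

Next we move the zero to the complex of the two partners. From that minimum we get a 21.1 kcal/mol barrier in electronic energy above the complex of the two partners at ωB97M-V/def2-TZVP//B3LYP-D3(BJ)/def2-SVP in the gas phase. In the free energy after Grimme the same zero carries a 20.3 kcal/mol barrier in free energy (low modes after Grimme, 1 atm) above the complex of the two partners at ωB97M-V/def2-TZVP//B3LYP-D3(BJ)/def2-SVP in the gas phase. The gap between the two zeros can also be read at the level of the geometries. Counted from the complex of the two partners the barrier in electronic energy at B3LYP-D3(BJ)/def2-SVP in the gas phase is 10.4 kcal/mol higher than counted from the separated molecules. Keep basis-set superposition in mind: with a double-zeta basis, partners that sit close use each other's basis functions, so the complex and the saddle point both come out a few kcal/mol too low relative to the separated molecules.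

Where does the step lead? The calculation has a reaction energy of -49.1 kcal/mol in electronic energy between the minima at the two ends of the path at ωB97M-V/def2-TZVP//B3LYP-D3(BJ)/def2-SVP in the gas phase. We also have a reaction energy of -38.2 kcal/mol in electronic energy between the minima at the two ends of the path at B3LYP-D3(BJ)/def2-SVP in the gas phase. The separate molecules show a reaction energy of -42.2 kcal/mol in electronic energy between the separate, relaxed molecules of the two sides at ωB97M-V/def2-TZVP//B3LYP-D3(BJ)/def2-SVP in the gas phase. The blind forecast of -57.0 kcal/mol for the reaction energy in electronic energy between the separate, relaxed molecules of the two sides at ωB97M-V/def2-TZVP//B3LYP-D3(BJ)/def2-SVP in the gas phase lies 14.8 kcal/mol under the calculated value.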